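All right, let us put the reaction on the board as drawn: `CCCC[S:8]C.C#C[CH2:7][Br:1]>>C#C[CH2:7][S@+:8](C)CCCC.[Br-:1]`. On the left, C7 carries two hydrogens, the bromine Br1 and an alkynyl group, so it is a primary carbon next to a triple bond. S8 carries a methyl group and a butyl group. On the right, S8 bears three carbons and a positive charge, and Br1 stands alone as an anion. So the S8-C7 bond forms and the C7-Br1 bond breaks.

As drawn, from left to right, this step is a bimolecular alkylation of a sulfide by an alkyl halide to a sulfonium salt.

What can we say before any energy goes up? From the structures one would expect sulfur to attack C7 from the side opposite the bromine. The forecaster reasoned that a primary carbon would leave that approach open. It reasoned that the adjacent triple bond would lower the barrier relative to a simple primary alkyl bromide. The forecaster expected that activation to trim the barrier only somewhat. Bromide was expected to be a good leaving group.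

For the overall energy, the forecaster pictured two neutrals turning into two ions. It reasoned that this would be strongly uphill without a medium, and that the surrounding medium should stabilise both ions. The forecaster argued that the new sulfur-carbon bond would be only moderately strong against the carbon-bromine bond lost. It expected the products to end above the reactants.

Now we need a common footing for everything on the board: what follows is electronic energy at ωB97M-V/def2-TZVP on geometries from B3LYP-D3(BJ)/ma-def2-SVP (with p functions on hydrogen) in a conductor-like polarizable continuum model of acetonitrile wherever nothing else is named, with each barrier counted from the separated molecules; the geometries were optimised in that medium too. How high is the climb? We find a barrier in electronic energy above the separated molecules at ωB97M-V/def2-TZVP//B3LYP-D3(BJ)/ma-def2-SVP (with p functions on hydrogen) in a conductor-like polarizable continuum model of acetonitrile that comes to 16.0 kcal/mol. The blind forecast of 19.0 kcal/mol for the barrier in electronic energy above the separated molecules at ωB97M-V/def2-TZVP//B3LYP-D3(BJ)/ma-def2-SVP (with p functions on hydrogen) in a conductor-like polarizable continuum model of acetonitrile came out 3.0 kcal/mol too high.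

Next we put the other functionals beside that one on the board. With the saddle point and the minima on both sides kept as optimised at B3LYP-D3(BJ)/ma-def2-SVP (with p functions on hydrogen), the barrier in electronic energy above the separated molecules in a conductor-like polarizable continuum model of acetonitrile comes to 7.0 kcal/mol at B3LYP-D3(BJ)/ma-def2-SVP (with p functions on hydrogen), 15.3 kcal/mol at M06-2X/def2-TZVP, 10.8 kcal/mol at PBE0-D3(BJ)/def2-TZVP, 15.9 kcal/mol at ωB97X-D/def2-TZVP and 16.0 kcal/mol at ωB97M-V/def2-TZVP.

We leave the functionals there and turn to the surroundings, with three continuum media in a row. Going from the gas phase to a conductor-like polarizable continuum model of dichloromethane at B3LYP-D3(BJ)/ma-def2-SVP (with p functions on hydrogen), both on the geometries optimised in a conductor-like polarizable continuum model of acetonitrile, in electronic energy, lowers the barrier, counted from the separated molecules, by 7.2 kcal/mol. For the second, going from the gas phase to a conductor-like polarizable continuum model of acetonitrile at B3LYP-D3(BJ)/ma-def2-SVP (with p functions on hydrogen), both on the geometries optimised in a conductor-like polarizable continuum model of acetonitrile, in electronic energy, lowers the barrier, counted from the separated molecules, by 8.3 kcal/mol. For the third, going from the gas phase to a conductor-like polarizable continuum model of water at B3LYP-D3(BJ)/ma-def2-SVP (with p functions on hydrogen), both on the geometries optimised in a conductor-like polarizable continuum model of acetonitrile, in electronic energy, lowers the barrier, counted from the separated molecules, by 8.5 kcal/mol.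

Our last question is where the step leads. We find a reaction energy in electronic energy between the minima at the two ends of the path at ωB97M-V/def2-TZVP//B3LYP-D3(BJ)/ma-def2-SVP (with p functions on hydrogen) in a conductor-like polarizable continuum model of acetonitrile that comes to -11.9 kcal/mol. The board also takes a reaction energy in electronic energy between the minima at the two ends of the path at B3LYP-D3(BJ)/ma-def2-SVP (with p functions on hydrogen) in a conductor-like polarizable continuum model of acetonitrile that comes to -11.8 kcal/mol. The step has a reaction energy in electronic energy between the separate, relaxed molecules of the two sides at ωB97M-V/def2-TZVP//B3LYP-D3(BJ)/ma-def2-SVP (with p functions on hydrogen) in a conductor-like polarizable continuum model of acetonitrile that comes to -7.9 kcal/mol. The blind forecast of 3.0 kcal/mol for the reaction energy in electronic energy between the separate, relaxed molecules of the two sides at ωB97M-V/def2-TZVP//B3LYP-D3(BJ)/ma-def2-SVP (with p functions on hydrogen) in a conductor-like polarizable continuum model of acetonitrile came out 10.9 kcal/mol too high.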